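Which bonds change in the step `COC(=O)[C:3](/[CH:8]=[N:1]/C1CCCC1)=[N+:4]=[N-:6]>>COC(=O)[c:3]1[cH:8][n:1](C2CCCC2)[n:6][n:4]1`, and what barrier does the step have? On the reacting atoms, C3 carries a methyl ester group and the diazo unit, C8 carries one hydrogen and links C3 to N1, and N1, the imine nitrogen, carries a cyclopentyl group. The step drawn here, read from left to right, is a ring closure of an alpha-diazoimine to a 1,2,3-triazole. The reactant is one neutral molecule with two formal charges in its diazo unit: plus on the central nitrogen N4, minus on the terminal nitrogen N6. C3 is double-bonded to N4, N4 is double-bonded to N6, and N6 has no other neighbour. On the other side of C3, C8-C3 is drawn as a single bond and N1-C8 as a double bond. These links make a chain of five atoms, N6, N4, C3, C8, N1, and its two end atoms are the ones that meet. N1-N6 forms, the one new bond of the step, and no bond breaks. C8-C3 gains double-bond character, and N1-C8 and C3-N4 each drop to a single bond. N4-N6 remains a link between the same two nitrogens and becomes a ring bond. New in the product is a five-membered ring of two carbons and three adjacent nitrogens, free of formal charges. N1 now bears C8, N6 and the cyclopentyl group, C3 keeps the methyl ester group, C8 keeps its hydrogen, and N4 and N6 bear no substituent. Barriers from the reactant at its lowest located minimum, in electronic energy, in the gas phase, on geometries optimised at B3LYP-D3(BJ)/def2-SVP. This step's barrier is 7.7 kcal/mol at B3LYP/def2-SVP and 6.6 kcal/mol at B3LYP-D3(BJ)/def2-SVP: it moves by -1.1 kcal/mol. For that change the class's median is -0.6 kcal/mol over 65 steps computed alike; eight of ten lie between -1.0 kcal/mol and +0.2 kcal/mol; this step lies under the lower end of that span. The barrier at B3LYP/def2-SVP with the class's median added came within 0.8 kcal/mol of the barrier at B3LYP-D3(BJ)/def2-SVP in eight of ten or more of these steps: allow for as much on a next step of the class. This step's own sum, 7.1 kcal/mol, misses its barrier at B3LYP-D3(BJ)/def2-SVP by 0.5 kcal/mol: within the allowance; that allowance is the span's longer side: a step can lie beyond the nearer end of the span and within the allowance; taken as it is, the barrier at B3LYP/def2-SVP misses that at B3LYP-D3(BJ)/def2-SVP by 1.1 kcal/mol; this step is itself among the 65 steps counted.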